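A student asks: when this nitrile ylide meets this cis alkene, which end of the alkene bonds to which end of the ylide, and how high is the barrier each way?

Let us start with what the drawing tells us, well before any energy. The dipole is `CC[C:5]#[N+:2][CH2-:4]`. Its C5 carries an ethyl group and is joined to N2, and N2 is joined to C4, a methylene end that carries the formal negative charge. The formal positive charge sits on N2. The alkene is `CC(C)/[CH:6]=[CH:9]\C`. Its C6 carries an isopropyl group, its C9 carries a methyl group, and the two groups are drawn cis across C6-C9. Each alkene carbon therefore bears one alkyl group and one hydrogen. Of the two ends of the dipole, C5 bears an alkyl group and C4 bears two hydrogens.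

Two ends on each side give two ways of joining them, and each way makes two new bonds. Path 2 is drawn as `CC[C:5]#[N+:2][CH2-:4].CC(C)/[CH:6]=[CH:9]\C>>CC[C:5]1=[N:2][CH2:4][C@@H:9](C)[C@H:6]1C(C)C`: C5-C6 forms and C4-C9 forms, giving `CC[C:5]1=[N:2][CH2:4][C@@H:9](C)[C@H:6]1C(C)C`. Path 1 pairs the atoms the other way round: C5-C9 forms and C4-C6 forms, giving `CC[C:5]1=[N:2][CH2:4][C@@H:6](C(C)C)[C@H:9]1C`. On both paths C6-C9 drops to a single bond and N2-C5 drops from a triple to a double bond. Each product holds a five-membered ring with one nitrogen in it, and that ring keeps a carbon-nitrogen double bond. In the ring of path 2 the ethyl-bearing carbon stands next to the isopropyl-bearing carbon, and in the ring of path 1 it stands next to the methyl-bearing carbon.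

From the structures alone, the forecaster reasoned that the two ends of the alkene would be nearly alike electronically. The forecaster judged that the sizes of the groups would decide the matter. The forecaster argued that path 2 would force the ethyl group and the isopropyl group close together along the shortening bond. Path 1 should keep those two groups apart. The forecaster expected that path 1 would have the lower barrier.

Energies are given in electronic energy at ωB97M-V/def2-TZVP//B3LYP-D3(BJ)/def2-SVP in the gas phase and a barrier is counted from the separated molecules, unless something else is named. On the barriers, the blind forecast that path 1 would have the lower barrier does not hold: the barrier in electronic energy above the separated molecules at ωB97M-V/def2-TZVP//B3LYP-D3(BJ)/def2-SVP in the gas phase on path 2, 9.6 kcal/mol, and that on path 1, 9.4 kcal/mol, are about the same.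

With the energies in view, go to the saddle points and look at how the bonds stand there. Start with path 2, where C5 is bonding to C6 and C4 to C9. C4-C9 at the transition state of path 2, 2.43 Å, is shorter than C5-C6, 2.49 Å. The lengths need a second measure beside them. The bond orders are of Wiberg's kind, in the IAO basis, at B3LYP-D3(BJ)/def2-SVP. On this scale, C5-C6 has made 23% of its change in bond order at the transition state of path 2, and C4-C9 has made 25% of its change in bond order. At the transition state of path 2, C4-C9 and C5-C6 are about equally far along.

Now take path 1, where C5 is bonding to C9 and C4 to C6. C5-C9 at the transition state of path 1, 2.38 Å, is shorter than C4-C6, 2.55 Å. The same measure applies at this saddle point. C5-C9 has made 25% of its change in bond order at the transition state of path 1, and C4-C6 has made 24% of its change in bond order. C5-C9 and C4-C6 are about equally far along at the transition state of path 1.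

Both saddle points can now be placed along their paths. The transition state is early in both paths.

Now return to the heights of the two saddle points. The barrier in electronic energy above the separated molecules at ωB97M-V/def2-TZVP//B3LYP-D3(BJ)/def2-SVP in the gas phase of path 1 and that of path 2 lie 0.2 kcal/mol apart, which counts as about the same. Path 1 and path 2 lie too close to name a winner.

The two paths end in different rings, each with its own reaction energy. The reaction energy in electronic energy between the separate, relaxed molecules of the two sides at ωB97M-V/def2-TZVP//B3LYP-D3(BJ)/def2-SVP in the gas phase on path 2, -75.5 kcal/mol, is higher than that on path 1, -77.5 kcal/mol.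

One more pair of barriers remains. The barrier in electronic energy above the separated molecules at B3LYP-D3(BJ)/def2-SVP in the gas phase on path 2, 6.8 kcal/mol, and that on path 1, 6.5 kcal/mol, are about the same.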